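On the left of `CC(C)=[C:5]1[O:7][C:2](=O)[C@H:3]1C(=O)C(F)(F)F>>CC(C)=[C:5]=[CH:3]C(=O)C(F)(F)F.O=[C:2]=[O:7]`, C3 bears one hydrogen and a trifluoroacetyl group, and C5 bears, through a double bond, a carbon with two methyl groups.

As drawn, from left to right, this step is a loss of carbon dioxide from a 4-alkylidene beta-lactone to an allene.

What is each molecule? The reactant `CC(C)=[C:5]1[O:7][C:2](=O)[C@H:3]1C(=O)C(F)(F)F` is a single molecule with a four-membered ring. Its ring atoms run C5, O7, C2, C3, and C2 also bears a carbonyl oxygen outside the ring. C3 is a stereocentre as drawn. The right side holds two separate molecules: the allene `CC(C)=C=CC(=O)C(F)(F)F` and carbon dioxide, `O=C=O`.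

Which bonds are gone? C3-C2 breaks, and O7-C5 breaks. The ring is open on the right.

Which bonds are new? Every pair of atoms bonded on the right is already bonded on the left. C3-C5 rises to a double bond, and C2-O7 rises to a double bond.

What sits at the reacting atoms on the right? C3 has three neighbours, and its stereocentre is gone. C5 stands between two double bonds, one to C3 and one to the carbon with the two methyl groups. C2 also stands between two double bonds, one to O7 and one to the other oxygen.

Electronic energies in the gas phase are used throughout; the geometries come from B3LYP-D3(BJ)/def2-SVP and stay the same at both levels; a reaction energy is the difference between the separate, relaxed molecules of the two sides. From M06-2X/def2-TZVP to ωB97M-V/def2-TZVP this step's reaction energy goes from -8.4 kcal/mol to -6.3 kcal/mol: the reaction energy shifts by +2.1 kcal/mol. Among the 60 steps counted for this class, shifts run from +1.3 kcal/mol to +2.1 kcal/mol in eight cases of ten, with a median of +1.5 kcal/mol; this step, one of those counted, lies at the upper end of that span. For a further step in this class, add 1.5 kcal/mol to the value at M06-2X/def2-TZVP, and the result estimates that step's reaction energy at ωB97M-V/def2-TZVP, usually to within 0.6 kcal/mol, as far as that span reaches from the median; it is the shift's spread that the margin measures: how near either level comes to the true value is another matter. On this step: -8.4 kcal/mol plus 1.5 kcal/mol gives -6.9 kcal/mol, where ωB97M-V/def2-TZVP gives -6.3 kcal/mol, a gap of 0.6 kcal/mol, inside the margin.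

How often such an estimate holds was counted on some computed cases of the class; for further cases it may hold less often.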